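A: `[RhH:5]<-1(<-[CH2:4]=[CH:2]1c1cccc2c1ccc(CC1=NO[S@](N1)=O)c2)(<-[P](C(C)C)(C(C)C)C(C)C)(<-[C-]#[O+])<-[C-:1]#[O+]>>[Rh:5](<-[C-]#[O+])([C@@H:2](c1cccc2cc(CC3N[S@@](ON=3)=O)ccc21)[CH3:4])(<-[P](C(C)C)(C(C)C)C(C)C)<-[C-:1]#[O+]` Begin at the far end, with a ring of carbon, nitrogen, oxygen, sulfur and a second nitrogen, the sulfur bearing an oxo group and standing as a stereocentre.

B: A methylene joins that ring to one ring of a naphthalene, and the other ring of the naphthalene carries the vinyl group. None of these atoms up to the vinyl group bears a label, and none touches the metal.

A: The vinyl carbons C2 and C4 reach Rh5. Arrows in the drawing mark atoms through which ligands lend electrons to the metal, and neighbouring carbons with arrows are held side-on as one unit.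

B: The ligands on Rh5 at the start include triisopropylphosphine and two carbon monoxide ligands. H5 sits on Rh5 as well.

A: The source of both energies and geometries is a neural network potential, OrbMol v2.

B: What happens to those atoms in the step?

A: The step is a hydride shift from rhodium to the end carbon of a bound alkene.

B: As drawn, C4-H5 forms, and Rh5-H5 and Rh5-C4 break. In the end structure C2 holds Rh5, the naphthalene and a methyl group, and C2 is now a stereocentre too.

A: The drawing leaves the shape open. How does the alkene lie against H5 at the outset?

B: The alkene starts turned across the bond from Rh5 to H5 and must line up on the way.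

A: How far has H5 travelled at the top?

B: Rh5-H5 is 1.56 Å in the first minimum and 1.63 Å at the transition state. At the transition state C4-H5 is 1.50 Å, in the second minimum 1.09 Å.

A: And how does the metal hold the vinyl carbons there?

B: At the transition state Rh5-C4 reads 2.29 Å. Rh5-C2 stands at 2.27 Å in the transition state.

A: What angles frame H5 at that point?

B: The angle C2-Rh5-H5 is 75° at the transition state. The angle Rh5-H5-C4 is 94° at the saddle point.

A: What becomes of the bond between the vinyl carbons?

B: C2-C4 is 1.38 Å in the first minimum, 1.42 Å at the saddle and 1.54 Å in the second minimum.

A: And the carbon monoxide labelled C1?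

B: At the saddle point Rh5-C1 stands at 1.97 Å; it is 1.93 Å in the first minimum and 1.88 Å in the second minimum.

A: How many ligand arrangements enter the calculation?

B: One arrangement of the ligands was computed.

A: OrbMol v2 imitates ωB97M-V/def2-TZVPD, and a small network taught at this level on similar steps corrected the electronic energies.

B: Zero-point energy is left out of the electronic energies, and a hydrogen moves in this step.

A: Gas-phase electronic energy is meant, counted from the first minimum.

B: The step meets a 10.4 kcal/mol barrier.

A: The path was traced from a single initial conformer.

B: The step ends 4.6 kcal/mol below its start, and the alkyl complex faces a return barrier of 15.0 kcal/mol.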